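The bonds to be made and broken can be read from the drawn reaction, `C[N+:2](=[CH2:5])[N-:7]C(=O)c1ccccc1.C[C:8]#[CH:3]>>C[N:2]1[CH2:5][C:8](C)=[CH:3][N:7]1C(=O)c1ccccc1`. The step drawn here, read from left to right, is a 1,3-dipolar cycloaddition of an azomethine imine to an alkyne. C5-C8 and N7-C3 are the two new bonds, each joining an end of one molecule to an end of the other. On the left stands `[CH2:5]=[N+:2](C)[N-:7]C(=O)c1ccccc1`, a neutral molecule with two formal charges: N2 is positive and carries a methyl group, a double bond to the methylene carbon C5 and a single bond to N7, while N7 is negative and carries a benzoyl group. Its partner, `[CH:3]#[C:8]C`, is propyne, with the triple bond between C8, which bears a methyl group, and the terminal carbon C3, which bears one hydrogen. On the right stands `C[C:8]1=[CH:3][N:7](C(=O)c2ccccc2)[N:2](C)[CH2:5]1`. Its five-membered ring holds three carbons and two nitrogens bonded to each other. The methylene carbon C5 is now joined to C8, the carbon with the methyl group, and the terminal carbon C3 is joined to N7, the nitrogen with the benzoyl group. C5-N2 drops to a single bond. N2 now has three single bonds, to its methyl group, to C5 and to the other nitrogen, and the formal charges of the left side are gone. C8-C3 is a double bond in the product, the one multiple bond of the ring. Reaction energies are differences between the separate, relaxed molecules of the two sides; both levels are run on one set of geometries, from B3LYP-D3(BJ)/def2-SVP; electronic energies in the gas phase are used throughout. The reaction energy of this step is -60.2 kcal/mol at B3LYP-D3(BJ)/def2-SVP, -58.7 kcal/mol at ωB97M-V/def2-TZVP; the shift is +1.5 kcal/mol. Over 137 counted steps of this class, shifts run from +0.7 kcal/mol to +2.8 kcal/mol in eight cases of ten, with a median of +1.7 kcal/mol; among those counted, this step lies inside that span. With a further step of this class in hand, add 1.7 kcal/mol to the value at B3LYP-D3(BJ)/def2-SVP, and the result estimates that step's reaction energy at ωB97M-V/def2-TZVP; 1.1 kcal/mol is the margin (how far that span reaches from its median); the margin is on the shift between the two levels alone, not on how accurate either level is. Applied to this step, the rule turns -60.2 kcal/mol into -58.5 kcal/mol (plus 1.7 kcal/mol); at ωB97M-V/def2-TZVP the calculation gives -58.7 kcal/mol; the two values lie 0.2 kcal/mol apart, inside the margin.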